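I start with the drawn structures. The reactant is `C[C@@H](C[CH2:8]O)/[CH:7]=[NH+:5]\[CH-:3]N`. C8 carries a hydroxyl group and the hydrogen H8, and it is the end of a short carbon chain. That chain hangs on a carbon that bears a methyl group, and this carbon is bonded to C7. C7 is doubly bonded to N5, which is drawn with a positive charge and one hydrogen. On the other side of N5 sits C3, drawn with a negative charge and carrying an amino group.

Now the product, `CC1C[CH:8](O)[CH:3](N)[NH:5][CH2:7]1`. It is a ring of six atoms as drawn. I go through the bonds one at a time. C8-C3 forms, and this bond closes the ring. C8-H8 breaks. C7-H8 forms. So H8 leaves the carbinol carbon and ends on the former iminium carbon, while C8 takes C3 as its new partner. C7-N5 drops to a single bond. The formal charges on N5 and C3 are gone in the product.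

What does the saddle point look like? The reacting atoms C8, H8, C7, N5 and C3 form a ring of five atoms there. The geometries of the saddle point and of the minima on both sides come from B3LYP-D3(BJ)/def2-SVP. Every other level is a single point on these structures.

My questions are plain. How high is the barrier for this step? How far does the number differ from level to level?

I fix the convention: what follows is electronic energy at B3LYP-D3(BJ)/def2-SVP in the gas phase wherever nothing else is named, with each barrier counted from the minimum at the reactant end of the path.

For the whole set of levels, keeping the structures of the saddle point and of the minima on both sides as B3LYP-D3(BJ)/def2-SVP gave them, the barrier in electronic energy above the minimum at the reactant end of the path in the gas phase is 37.9 kcal/mol at B3LYP-D3(BJ)/def2-SVP, 39.6 kcal/mol at B3LYP/def2-SVP, 41.1 kcal/mol at M06-2X/def2-TZVP and 38.8 kcal/mol at ωB97M-V/def2-TZVP.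

I take the dispersion term by itself. Here, at B3LYP-D3(BJ)/def2-SVP, in electronic energy, the D3(BJ) dispersion term lowers the barrier, counted from the minimum at the reactant end of the path, by 1.7 kcal/mol.

Next I turn to the two levels with the triple-zeta basis set. For one of them, going from B3LYP-D3(BJ)/def2-SVP to M06-2X/def2-TZVP//B3LYP-D3(BJ)/def2-SVP, in electronic energy in the gas phase, raises the barrier, counted from the minimum at the reactant end of the path, by 3.2 kcal/mol.

For the other, going from B3LYP-D3(BJ)/def2-SVP to ωB97M-V/def2-TZVP//B3LYP-D3(BJ)/def2-SVP, in electronic energy in the gas phase, moves the barrier, counted from the minimum at the reactant end of the path, by 0.8 kcal/mol, which counts as about the same.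

What about the reaction energy? At the geometry's own level the calculation gives a reaction energy of -44.2 kcal/mol in electronic energy between the minima at the two ends of the path at B3LYP-D3(BJ)/def2-SVP in the gas phase.

With the dispersion term left out I find a reaction energy of -42.4 kcal/mol in electronic energy between the minima at the two ends of the path at B3LYP/def2-SVP//B3LYP-D3(BJ)/def2-SVP in the gas phase.

Then comes a reaction energy of -49.1 kcal/mol in electronic energy between the minima at the two ends of the path at M06-2X/def2-TZVP//B3LYP-D3(BJ)/def2-SVP in the gas phase.

The remaining single point yields a reaction energy of -52.2 kcal/mol in electronic energy between the minima at the two ends of the path at ωB97M-V/def2-TZVP//B3LYP-D3(BJ)/def2-SVP in the gas phase.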